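`CC[C:9](C)=[C:1]=O.FC(F)[CH:8]=[O:4]`

One position changes in this series: the group on C9 of the ketene, where ethyl, fluoro, methoxy and isopropyl are tried in turn. Anyone planning to make these rings can start by setting the four starting materials side by side, before any energy comes up: `CC[C:9](C)=[C:1]=O` for ethyl, `C[C:9](F)=[C:1]=O` for fluoro, `CO[C:9](C)=[C:1]=O` for methoxy and `C[C:9](=[C:1]=O)C(C)C` for isopropyl. The partner is the same every time, the aldehyde `O=CC(F)F`, and C9 carries a methyl group in all four ketenes.

The drawn change is the same for every member. Take the ethyl case, `CC[C:9](C)=[C:1]=O.FC(F)[CH:8]=[O:4]>>CC[C@@:9]1(C)[C:1](=O)[O:4][C@H:8]1C(F)F`, and put the isopropyl case next to it, `CC(C)[C:9](C)=[C:1]=O.FC(F)[CH:8]=[O:4]>>CC(C)[C@:9]1(C)[C:1](=O)[O:4][C@@H:8]1C(F)F`. Each product is drawn with a four-membered ring made of one oxygen and three carbons. Walking round that ring, the atoms are C9, C1, O4 and C8. C9-C8 forms between the substituted ketene carbon and the aldehyde carbon. C1-O4 forms between the ketene carbon that bears the oxygen and the aldehyde oxygen. C9-C1 drops to a single bond, and C8-O4 drops to a single bond. As drawn, nothing breaks outright. Three double bonds stand in the two reactants, and one stands in the product, at C1, which keeps its own oxygen as a carbonyl group. On the aldehyde side, C8 brings its hydrogen and its difluoromethyl group into the ring product, and these are the same in all four members.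

Now the place of the group that varies. It is attached directly to C9, one of the atoms that takes up a new bond, and it stays there in the product, beside the methyl group. The members can be sorted by the atom attached to C9. Ethyl and isopropyl reach C9 through carbon. Methoxy reaches it through oxygen, and fluoro is a fluorine attached straight to C9. Within the carbon pair, the attached carbon bears one methyl group in ethyl and two in isopropyl. Methoxy carries a methyl group on its oxygen, and fluoro carries nothing beyond the fluorine.

That leaves some plain questions. How high is the barrier for each ketene? Do the two members with carbon on C9 stand together, and do the two with oxygen or fluorine stand together? And which other quantity changes from member to member along with the barrier?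

What follows is electronic energy at ωB97M-V/def2-TZVP on geometries from B3LYP-D3(BJ)/def2-SVP in the gas phase wherever nothing else is named, with each barrier counted from the separated molecules. The calculation places the four ketenes, in rising order of the barrier in electronic energy above the separated molecules at ωB97M-V/def2-TZVP//B3LYP-D3(BJ)/def2-SVP in the gas phase: the methoxy member, 19.7 kcal/mol, and the ethyl member, 20.5 kcal/mol, and the fluoro member, 20.5 kcal/mol, about the same; the isopropyl member, 22.4 kcal/mol. The whole spread amounts to a range of 2.7 kcal/mol between the lowest and the highest value of the barrier in electronic energy above the separated molecules at ωB97M-V/def2-TZVP//B3LYP-D3(BJ)/def2-SVP in the gas phase in the series.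

A barrier describes only the way up. The product side is a separate question, and it is the next quantity to look at. What does each ketene give on going all the way to the ring? For the whole reaction, in rising order of the reaction energy in electronic energy between the separate, relaxed molecules of the two sides at ωB97M-V/def2-TZVP//B3LYP-D3(BJ)/def2-SVP in the gas phase: the fluoro member, -50.1 kcal/mol; the methoxy member, -47.9 kcal/mol; the ethyl member, -40.4 kcal/mol; the isopropyl member, -38.4 kcal/mol.

Next comes the geometry at the top of the climb. Anyone drawing that structure wants to know how long each of the two new bonds is there. Taking the new bond between the two carbons, in rising order of the length of C9-C8 at the transition state: the ethyl member, 1.97 Å; the isopropyl member, 2.02 Å; the methoxy member, 2.13 Å; the fluoro member, 2.47 Å. For the new bond to the aldehyde oxygen, in rising order of the length of C1-O4 at the transition state: the fluoro member, 1.77 Å; the methoxy member, 2.06 Å; the isopropyl member, 2.14 Å; the ethyl member, 2.18 Å.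

Distance is one measure of a bond on its way to forming, and bond order is another; here bond orders are Wiberg bond orders in the IAO basis, at B3LYP-D3(BJ)/def2-SVP. How far have the two forming bonds come, as a pair, in each member? In the calculation, the two forming bonds have made 33% of their change in bond order on average at the transition state of the ethyl member, and the two forming bonds have made 33% of their change in bond order on average at the transition state of the fluoro member. Turning to the other two ketenes, the two forming bonds have made 30% of their change in bond order on average at the transition state of the methoxy member, and the two forming bonds have made 34% of their change in bond order on average at the transition state of the isopropyl member. Put in one word for the whole series, the transition state is early in all four members.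

An average over a pair leaves the two bonds themselves open. Which of the two has come further? For the two members with carbon on C9 the answer is plain: at the transition state of the ethyl member, C1-O4 is less advanced than C9-C8, and C9-C8 is further along than C1-O4 at the transition state of the isopropyl member.

One more quantity remains. How evenly do the two bonds change in each of the four ketenes? The calculation puts a number on it, in rising order of the synchronicity at the transition state: the ethyl member, 0.60, and the isopropyl member, 0.65, about the same; the fluoro member, 0.76; the methoxy member, 0.84.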